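Which bonds have to be made and which have to lose order in the reaction `[N-:4]=[N+:6]=[O:9].C=CCOC(=O)[CH:5]=[CH2:7]>>C=CCOC(=O)[C@@H:5]1[O:9][N:6]=[N:4][CH2:7]1`? As drawn, from left to right, this step is a 1,3-dipolar cycloaddition of nitrous oxide to an alkene.

Two bonds have to be made, O9-C5 and N4-C7, and neither exists in the reactants. O9-N6 drops to a single bond, and C5-C7 drops to a single bond. N4-N6 is drawn as a double bond on both sides of the arrow.

Nitrous oxide is a chain of three atoms with N6 in the middle, N4 at one end and O9 at the other, drawn with two double bonds. N4 bears a formal negative charge, N6 bears a formal positive charge, and O9 bears no formal charge. The two ends of this chain, N4 and O9, are the atoms that take the new bonds.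

The other reactant is allyl acrylate. Its reacting double bond lies between C5 and C7. C5 bears one hydrogen and the carbonyl carbon of the ester group, while C7 is a methylene end with two hydrogens. On the oxygen side of the ester stands an allyl group with a second carbon-carbon double bond, and this group and the ester group appear unchanged in the product. As drawn, O9 bonds to the ester-bearing carbon C5, and N4 bonds to the methylene end C7.

New in the product is a five-membered ring, closed by the two new bonds and running through C5, O9, N6, N4 and C7. C5 now bears O9, C7, the ester group and one hydrogen, and it is drawn as a stereocentre. C7 is a ring methylene bonded to N4, and N4 and N6 are formally neutral.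

In this class two molecules meet at the saddle point; level, geometries and harmonic frequencies: B3LYP-D3(BJ)/def2-SVP; ideal gases, 298.15 K, 1 atm each; barriers count from the separated molecules. Added here are the changes in zero-point energy and thermal enthalpy and the entropy term, which is minus the temperature times the change in entropy. In electronic energy 22.2 kcal/mol, in free energy 34.5 kcal/mol: this reaction's correction comes to +12.3 kcal/mol. By itself the entropy term is +12.0 kcal/mol: two molecules that moved freely are one unit at the saddle point, and that motion is now vibration. Four in five of 76 counted reactions of the class show a correction from +11.7 kcal/mol to +12.3 kcal/mol, median +12.0 kcal/mol; here it lies at the upper end of that range. A margin of 0.3 kcal/mol around the electronic barrier plus 12.0 kcal/mol took in at least four in five of these reactions: keep it for a further reaction. This reaction's own sum, 34.2 kcal/mol, misses the computed 34.5 kcal/mol by 0.3 kcal/mol: inside the margin.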